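`C[S@@:8]([CH2:5][CH3:3])=[N:4]S(=O)(=O)C(F)(F)F`

Bonds to make and break: H3-N4 has to form, H3-C3 and C5-S8 have to break, in `C[S@@:8]([CH2:5][CH3:3])=[N:4]S(=O)(=O)C(F)(F)F>>[CH2:3]=[CH2:5].C[S:8][NH:4]S(=O)(=O)C(F)(F)F`. As drawn, from left to right, this step is a syn elimination of a sulfilimine over five centres, the nitrogen taking the beta hydrogen, giving an alkene and a sulfenamide.

The reactant `[CH3:3][CH2:5][S@:8](C)=[N:4]S(=O)(=O)C(F)(F)F` has sulfur S8 at its centre, with a configuration defined in the drawing. S8 carries three groups: a methyl group, an ethyl group joined through C5, and N4 through a double bond. In the ethyl group, C5 is the methylene carbon on S8 and C3 is the terminal methyl carbon, which holds H3 and two further hydrogens. N4 bears a sulfonyl group besides S8, and the sulfonyl sulfur carries two oxygens and a trifluoromethyl group. N4 has no hydrogen in the reactant.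

Two molecules result. One is ethene `[CH2:3]=[CH2:5]`, where C3-C5 rises to a double bond. The other is the sulfenamide `C[S:8][NH:4]S(=O)(=O)C(F)(F)F`, where N4 now bears the former H3 and S8 holds the methyl group and a single bond to N4.

The two barriers are taken from the reactant at its lowest located minimum; one level serves throughout, B3LYP-D3(BJ)/def2-SVP in the gas phase, for geometries and harmonic frequencies too; in this class one molecule passes through the saddle point. To the electronic barrier is added the change in zero-point energy, the energy that a molecule's vibrations keep even at absolute zero. This step's barrier: 24.7 kcal/mol in electronic energy, 21.0 kcal/mol with zero-point energy; the correction is -3.7 kcal/mol. A median correction of -3.7 kcal/mol comes from 95 counted steps of the class; the range -3.9 kcal/mol to -3.5 kcal/mol covers four of five; the step told here lies inside that range. An estimate for a further step of the class: its electronic barrier with 3.7 kcal/mol taken off, give or take 0.2 kcal/mol; at least four counted steps in five bear that out. Here: 21.0 kcal/mol with the median correction, 21.0 kcal/mol by the calculation: 0.0 kcal/mol apart, inside the margin. B3LYP-D3(BJ)/def2-SVP puts this step's electronic barrier too low: on the same geometries ωB97M-V/def2-TZVP gives 37.0 kcal/mol.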